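`C/[N:7]=[C:3](\c1ccoc1)[N:6]=[N+:2]=[N-:1]`

Note to self, for rereading: start from what is drawn. Everything here hangs on C3. It carries a furan ring and stands between two nitrogens. One of them, N7, is the imine nitrogen and bears a methyl group; the other, N6, is the inner end of the azide chain, which runs on through N2 to the terminal N1. The step as drawn: `C/[N:7]=[C:3](\c1ccoc1)[N:6]=[N+:2]=[N-:1]>>C[n:7]1[c:3](-c2ccoc2)[n:6][n:2][n:1]1`. The step drawn here, read from left to right, is an azide-tetrazole ring closure.

The methyl-bearing nitrogen and the terminal azide nitrogen are the two atoms that have to meet. N7-N1 is the new bond, C3-N6 gains double-bond character, and N7-C3 and N6-N2 each drop to a single bond. No bond is drawn as breaking. The ring of the product has five atoms, four nitrogens and one carbon, with the furan ring still attached to that carbon.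

The forecaster pictured the lone pair on N7 attacking N1. The forecaster reasoned that bending the azide chain at N2 would be the main cost of the climb. It expected the methyl group on N7 to make that nitrogen a better attacker. It reasoned that the energy of the step would come from the gain of the closed ring against the loss of the azide conjugation. It expected an exothermic step, with the closed form ending below the open azide.

How high is the climb, then? Barriers are counted from the reactant at its lowest located minimum; unless something else is named they are given in electronic energy, in the gas phase, at ωB97M-V/def2-TZVP//B3LYP-D3(BJ)/def2-SVP. The saddle point comes with a barrier of 14.2 kcal/mol in electronic energy above the reactant at its lowest located minimum at ωB97M-V/def2-TZVP//B3LYP-D3(BJ)/def2-SVP in the gas phase. As for the height of that climb, the blind forecast of 20.0 kcal/mol for the barrier in electronic energy above the reactant at its lowest located minimum at ωB97M-V/def2-TZVP//B3LYP-D3(BJ)/def2-SVP in the gas phase was 5.8 kcal/mol too high.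

The minimum at the reactant end of the path is a second zero, and from it the calculation reports a barrier of 13.8 kcal/mol in electronic energy above the minimum at the reactant end of the path at ωB97M-V/def2-TZVP//B3LYP-D3(BJ)/def2-SVP in the gas phase.

Next comes the level of theory. Keeping the structures of the saddle point and of the minima on both sides as B3LYP-D3(BJ)/def2-SVP gave them, the barrier in electronic energy above the reactant at its lowest located minimum in the gas phase is 13.7 kcal/mol at B3LYP-D3(BJ)/def2-SVP, 12.1 kcal/mol at B3LYP-D3(BJ)/6-31G(d), 16.2 kcal/mol at M06-2X/6-311+G(d,p), 14.7 kcal/mol at ωB97X-D/def2-SVP and 14.2 kcal/mol at ωB97M-V/def2-TZVP. One shift at a time, set against B3LYP-D3(BJ)/def2-SVP, B3LYP-D3(BJ)/6-31G(d)//B3LYP-D3(BJ)/def2-SVP lowers the barrier, counted from the reactant at its lowest located minimum, by 1.6 kcal/mol, both in electronic energy in the gas phase. Next, set against B3LYP-D3(BJ)/def2-SVP, M06-2X/6-311+G(d,p)//B3LYP-D3(BJ)/def2-SVP raises the barrier, counted from the reactant at its lowest located minimum, by 2.5 kcal/mol, both in electronic energy in the gas phase. Then, set against B3LYP-D3(BJ)/def2-SVP, ωB97X-D/def2-SVP//B3LYP-D3(BJ)/def2-SVP raises the barrier, counted from the reactant at its lowest located minimum, by 1.1 kcal/mol, both in electronic energy in the gas phase.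

Solvent comes last, in three continuum treatments. Going from the gas phase to a conductor-like polarizable continuum model of toluene at B3LYP-D3(BJ)/def2-SVP, in electronic energy, moves the barrier, counted from the reactant at its lowest located minimum, by 0.3 kcal/mol, which counts as about the same. With the other model of that solvent, going from the gas phase to the SMD (solvation model based on density) continuum model of toluene at B3LYP-D3(BJ)/def2-SVP, in electronic energy, moves the barrier, counted from the reactant at its lowest located minimum, by 0.8 kcal/mol, which counts as about the same. Last, going from the gas phase to a conductor-like polarizable continuum model of acetonitrile at B3LYP-D3(BJ)/def2-SVP, in electronic energy, moves the barrier, counted from the reactant at its lowest located minimum, by 0.5 kcal/mol, which counts as about the same.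

Where the step leads is the final question. The path ends with a -22.8 kcal/mol reaction energy in electronic energy between the minima at the two ends of the path at ωB97M-V/def2-TZVP//B3LYP-D3(BJ)/def2-SVP in the gas phase. The same two minima also give a -17.2 kcal/mol reaction energy in electronic energy between the minima at the two ends of the path at B3LYP-D3(BJ)/def2-SVP in the gas phase. The separate molecules come to a -22.8 kcal/mol reaction energy in electronic energy between the separate, relaxed molecules of the two sides at ωB97M-V/def2-TZVP//B3LYP-D3(BJ)/def2-SVP in the gas phase. The blind forecast of -11.0 kcal/mol for the reaction energy in electronic energy between the separate, relaxed molecules of the two sides at ωB97M-V/def2-TZVP//B3LYP-D3(BJ)/def2-SVP in the gas phase was 11.8 kcal/mol too high.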